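Let us begin with what the forecaster has on its board: the drawn structures and the list of bonds that change, and nothing else. It has no energy and no distance from the calculation. We write the same reaction up for ourselves: `O([C@]([NH2+:6]CCC)([O-:7])[C@H]1N=C(SC1(C)C)c1sc2cc(ccc2n1)O)CC(F)(F)F.[nH:4]1cccc[c:9]1=[O:10]>>C1(C)(C)SC(=N[C@@H]1[C@@]([NH:6]CCC)([OH:7])OCC(F)(F)F)c1sc2c(ccc(O)c2)n1.[n:4]1[c:9](cccc1)[OH:10]`. The change drawn is a proton relay through 2-pyridone which converts a zwitterionic tetrahedral adduct into the neutral form.

Let us read the drawing slowly. On the substrate, N6 bears H6 and a formal positive charge, and O7 bears a formal negative charge. Both stand on one carbon, which also carries the trifluoroethoxy group and the thiazoline ring. In the pyridone, N4 bears H4, and O10 is double-bonded to C9, its neighbour in the ring. Two bonds form, O7-H4 and H6-O10, and two break, N6-H6 and N4-H4. In the products no formal charge remains, and the six-membered ring carries the former H6 on O10.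

The forecaster reasoned that the pyridone would bridge the ammonium and the alkoxide. It judged that the ammonium would be acidic and that the developing pyridonate oxygen would be a good acceptor. The forecaster concluded that H6 should remain somewhat closer to N6 than to O10 in the transition structure. It expected the N6-H6 bond to be stretched and a new contact to reach from H6 to O10. The forecaster reasoned that neutralising the separated charges should be strongly downhill. It expected that to keep the barrier down. The motion of light atoms inside a prearranged array should keep it down too. Zero-point loss in the transferring modes should lower it further.

Now we turn to the calculation. The source of both geometries and energies is a neural network potential, OrbMol v2. To read the energies, barriers count from the path's first minimum, as gas-phase free energy (298 K, 1 atm, low modes after Grimme), if nothing else is said; at the reactant end the molecules form a single complex. The energy balance of the step is a -3.0 kcal/mol reaction energy between the two end minima, the products staying together as one complex. For the height we have a 2.0 kcal/mol barrier. The blind guess of 3.0 kcal/mol for the barrier was 1.0 kcal/mol too high. A single starting conformer underlies the barrier.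

We go on to the geometry. The reactant side has N6-H6 of length 1.05 Å at the reactant end of the path and an N4-H4 distance of 1.05 Å at the start of the path. The product side has O7-H4 measuring 1.00 Å at the product end. Around H4 the saddle point shows an N4-H4 length of 1.29 Å at the saddle point and an O7-H4 distance of 1.20 Å in the transition state.

Bond orders come next on the board. For these, the Wiberg bond orders were taken from GFN2-xTB. Around H4 we find a bond order of 0.43 for N4-H4 in the transition state and a bond order of 0.44 for O7-H4. Around H6 the same structure has a bond order of 0.53 for N6-H6 and a bond order of 0.34 for H6-O10. In the ring we read a bond order of 1.34 for O10-C9.

The distances around H6 remain. The saddle point places an N6-H6 distance of 1.20 Å at the saddle. The guess of 1.20 Å for N6-H6 proved right to the printed digit. Now we look at the oxygen side of H6, where the product side has H6-O10 of length 1.00 Å at the path's end and the saddle point has H6-O10 of length 1.30 Å in the transition state. The guess of 1.36 Å for H6-O10 came out 0.06 Å too long. The potential was trained to match ωB97M-V/def2-TZVPD. One shift fitted to DFT on similar steps lowered the energy of the saddle point by three tenths of a kcal/mol.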